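`[N-:1]=[N+:9]=[O:7].CC(=O)[C:5]1=[CH:3]CCCC1`

Which bonds have to be made and broken at N1, N9, O7, C3 and C5 in `[N-:1]=[N+:9]=[O:7].CC(=O)[C:5]1=[CH:3]CCCC1>>CC(=O)[C@:5]12CCCC[C@H:3]1[O:7][N:9]=[N:1]2`, and what is each molecule on the two sides?

As drawn, from left to right, this step is a 1,3-dipolar cycloaddition of nitrous oxide to an alkene.

Two bonds form: O7-C3 joins the oxygen end of the three-atom chain to the alkene carbon C3, and N1-C5 joins its nitrogen end to the alkene carbon C5. No bond breaks outright. The double bond C3-C5 drops to a single bond, and O7-N9 drops to a single bond as well. The left side holds two molecules. Nitrous oxide is the open chain of N1, N9 and O7, drawn with a negative charge on N1 and a positive charge on N9. The alkene is a cyclohexene with its ring double bond between C3 and C5; C5 carries an acetyl group and C3 carries one hydrogen. The right side holds one molecule with no formal charges. Its new five-membered ring runs through C3, O7, N9, N1 and C5, and it is fused to the six-membered carbocycle along C3-C5. C3 and C5 are the two ring-fusion atoms, each drawn with a defined configuration.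

The geometries come from B3LYP-D3(BJ)/def2-SVP and stay the same at both levels; by reaction energy is meant the difference between the separate, relaxed molecules of the two sides; all energies are electronic energies in the gas phase. From B3LYP-D3(BJ)/def2-SVP to B3LYP-D3(BJ)/def2-TZVP this step's reaction energy goes from -3.9 kcal/mol to 0.9 kcal/mol; that is a shift of +4.8 kcal/mol; so the reaction energy changes sign with the level. In this class, with 152 steps counted, the median shift is +4.0 kcal/mol and eight of ten fall between +3.4 kcal/mol and +4.7 kcal/mol; this step is among those counted and lies over that span. As to a further step of the class, add 4.0 kcal/mol to its reaction energy at B3LYP-D3(BJ)/def2-SVP to estimate the one at B3LYP-D3(BJ)/def2-TZVP, give or take 0.7 kcal/mol (how far that span reaches from its median); it is the shift's spread that the margin measures: how near either level comes to the true value is another matter. This step by the rule: -3.9 kcal/mol plus 4.0 kcal/mol comes to 0.1 kcal/mol; the value computed at B3LYP-D3(BJ)/def2-TZVP is 0.9 kcal/mol; the difference, 0.8 kcal/mol, is outside the margin. B3LYP-D3(BJ)/def2-TZVP puts this step's reaction energy too high: on the same geometries ωB97M-V/def2-TZVP gives -8.7 kcal/mol. In electronic energy the step is therefore downhill, not uphill.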